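Two reactions are compared, the pentafluorophenyl member `C[N+:3]([B-:9](F)(F)[CH2:6][C:8](c1c(F)c(F)c(F)c(F)c1F)=[CH2:2])=[CH2:7]>>C[N:3]([B:9](F)F)[CH2:7][CH2:2][C:8](c1c(F)c(F)c(F)c(F)c1F)=[CH2:6]` and the 3-cyanophenyl member `C[N+:3]([B-:9](F)(F)[CH2:6][C:8](c1cccc(C#N)c1)=[CH2:2])=[CH2:7]>>C[N:3]([B:9](F)F)[CH2:7][CH2:2][C:8](c1cccc(C#N)c1)=[CH2:6]`. Read from left to right, both reactions drawn here are of one class: each is a transfer of the allyl group from boron to the imine carbon within the adduct of an allylborane with an imine, over a ring of six, giving an aminoborane.

The single change between the two structures is the aryl ring on C8: in the pentafluorophenyl member, all five ring carbons beside the point of attachment carry fluorine; in the 3-cyanophenyl member, one cyano group stands at the third ring position, counted from the carbon bonded to C8, and the other ring positions carry hydrogen. All other atoms are common to both members. Each reactant has a boron atom, B9, bearing two fluorine atoms and the allyl chain, and joined to N3. The chain runs from C6 on boron to C8, which is double-bonded to the methylene end C2. N3 carries a methyl group and a double bond to the methylene end C7; it has the positive formal charge, and B9 the negative. In both reactions, C2-C7 forms and C6-B9 breaks. In the same step, C2-C8 drops to a single bond, N3-C7 drops to a single bond, and C8-C6 rises to a double bond. C8 is an end of neither C2-C7 nor C6-B9; it stands next to C2 and to C6. Each product is an uncharged aminoborane: N3 bears the methyl group, the difluoroboryl unit and C7, and a chain leads from C7 through C2 to C8, which keeps its aryl ring and carries the methylene end C6.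

The numbers compared are electronic energies in the gas phase; for either member a barrier is the height above the reactant at its lowest located minimum; both levels use one set of geometries, optimised at B3LYP-D3(BJ)/def2-SVP; at 1.0 kcal/mol or less a gap counts as too close to call. Each member's transition state is a boat; the chair paths are not compared here. At M06-2X/def2-TZVP the barrier is 18.3 kcal/mol for the pentafluorophenyl member and 17.2 kcal/mol for the 3-cyanophenyl member; between the two lies a gap of 1.1 kcal/mol, the 3-cyanophenyl member being the lower. The pentafluorophenyl member's barrier stands at 20.0 kcal/mol and the 3-cyanophenyl member's at 18.0 kcal/mol at ωB97M-V/def2-TZVP; the gap is 2.0 kcal/mol, and the lower barrier is the 3-cyanophenyl member's. With the change of level the pentafluorophenyl member's barrier moves by +1.7 kcal/mol and the 3-cyanophenyl member's by +0.8 kcal/mol; the gap between the two, counted as the 3-cyanophenyl member's barrier less the pentafluorophenyl member's, changes from -1.1 kcal/mol to -2.0 kcal/mol, by 0.9 kcal/mol. For the 101 pairs counted in this class, which 97 reactions make up, 0.9 kcal/mol is the median size of a barrier's move and 0.2 kcal/mol that of a gap's; eight of ten gaps move by 0.4 kcal/mol or less; 78 of the pairs have a gap that is called at M06-2X/def2-TZVP: at ωB97M-V/def2-TZVP the order is kept in 76 of these, turned round in none and too close to call in 2; the count takes in this pair too. Should a further pair of this class come up, what the gap is at M06-2X/def2-TZVP serves as the estimate at ωB97M-V/def2-TZVP, and eight of ten stay within 0.4 kcal/mol of that; a barrier by itself moves by 0.9 kcal/mol in the median, at least twice as far as a gap (0.2 kcal/mol); the 0.4 kcal/mol comes from the spread of the gaps' moves and says nothing of the error of either level. This pair's gap moves by 0.9 kcal/mol, beyond the allowance of 0.4 kcal/mol; the 3-cyanophenyl member has the lower barrier at M06-2X/def2-TZVP and at ωB97M-V/def2-TZVP alike: the order holds.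

How often such an estimate holds was counted on some computed cases of the class; for further cases it may hold less often.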